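`C[C:7](=O)[C@@:2]1(C)[CH:3]=[CH:6][C:4](c2ccccn2)=[CH:8]1>>C[C:7](=O)[C@H:8]1[C:2](C)=[CH:3][CH:6]=[C:4]1c1ccccn1`

`CC(C)O[C:4]1=[CH:8][C@@:2](C)([C:7](C)=O)[CH:3]=[CH:6]1>>CC(C)O[C:4]1=[CH:6][CH:3]=[C:2](C)[C@@H:8]1[C:7](C)=O`

As drawn, from left to right, either reaction is a [1,5]-sigmatropic shift of an acyl group around a cyclopentadiene ring.

One group separates the two structures: on C4 the 2-pyridyl member carries a pyridine ring, joined through the carbon beside its nitrogen, and the isopropoxy member carries an isopropoxy group, joined through its oxygen. The rest of the two drawings is alike. Each reactant is built on a five-membered all-carbon ring with two double bonds in it. Taken in order, the ring atoms are C2, C3, C6, C4 and C8, and C3-C6 and C4-C8 are drawn as double bonds. C2 is the quaternary ring carbon; it bears a methyl group and an acetyl group, whose carbonyl carbon is C7. C8 bears one hydrogen.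

In both the 2-pyridyl member and the isopropoxy member, C7-C8 forms and C7-C2 breaks, which places the acetyl group on the neighbouring ring atom C8. In the same step, C8-C4 drops to a single bond, C6-C3 drops to a single bond, C2-C3 rises to a double bond and C4-C6 rises to a double bond. The varied group stands on neither end of the bonds that form or break: C4 is bonded directly to C8, the atom that receives the acetyl group, and lies two bonds from C2 by way of C8. Each product is again a cyclopentadiene, with C8 as its saturated ring carbon, bearing the acetyl group and one hydrogen, the methyl group on C2, and the 2-pyridyl or isopropoxy group still on C4.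

The numbers compared are electronic energies in the gas phase; two barriers that lie 1.0 kcal/mol or less apart count as too close to call; a barrier means, for both members, the height above the reactant at its lowest located minimum; each structure is the one optimised at B3LYP-D3(BJ)/def2-SVP, whatever the level of its energy.

The 2-pyridyl member's barrier stands at 17.7 kcal/mol and the isopropoxy member's at 27.5 kcal/mol at B3LYP-D3(BJ)/def2-SVP; between the two lies a gap of 9.8 kcal/mol, the 2-pyridyl member being the lower.

For the 2-pyridyl member the barrier at B3LYP-D3(BJ)/def2-TZVP is 18.2 kcal/mol, for the isopropoxy member it is 28.7 kcal/mol: the two lie 10.5 kcal/mol apart, and the 2-pyridyl member has the lower barrier.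

The 2-pyridyl member's barrier moves by +0.5 kcal/mol from B3LYP-D3(BJ)/def2-SVP to B3LYP-D3(BJ)/def2-TZVP, the isopropoxy member's by +1.2 kcal/mol; the isopropoxy member's barrier less the 2-pyridyl member's makes a gap of +9.8 kcal/mol before the change and of +10.5 kcal/mol after, a move of 0.7 kcal/mol.

With 155 pairs of 129 reactions of this class counted, the sizes of the moves have these medians: 0.4 kcal/mol for a barrier, 0.2 kcal/mol for a gap; for eight of ten gaps the move is 0.5 kcal/mol or less; the order that is called at B3LYP-D3(BJ)/def2-SVP, in 65 pairs, stands at B3LYP-D3(BJ)/def2-TZVP in 61, is turned round in none and is too close to call in 4; the count holds this pair too.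

For a further pair of this class, the gap at B3LYP-D3(BJ)/def2-SVP carries over to B3LYP-D3(BJ)/def2-TZVP as it is, within 0.5 kcal/mol in eight cases of ten; against a gap's 0.2 kcal/mol, a barrier's own median move is 0.4 kcal/mol: twice as much or more; these numbers leave aside how near either level comes to the truth.

The gap of this pair moves by 0.7 kcal/mol, which lies beyond the 0.5 kcal/mol of eight in ten; the pair's order holds: the 2-pyridyl member has the lower barrier at B3LYP-D3(BJ)/def2-SVP and at B3LYP-D3(BJ)/def2-TZVP.

How often such an estimate holds was counted on some computed cases of the class; for further cases it may hold less often.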